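The case under review is this one: `[Pd+:2]<-1(<-[P:6](C)(C)c2ccccc2[P:1]1(C)C)[CH2:3][CH2:4]c1ccccc1Nc1nccc(n1)-c1n2ccccc2nc1C>>[PdH+:2]<-1<-2(<-[P:6](c3c(cccc3)[P:1]1(C)C)(C)C)<-[CH:4](c1ccccc1Nc1nccc(n1)-c1n3ccccc3nc1C)=[CH2:3]2`. At the far end of the chain, a methyl-bearing imidazopyridine is attached to a pyrimidine ring. The ring carbon between the pyrimidine nitrogens carries an amine nitrogen, which leads to a benzene ring. The ortho carbon of that benzene ring bears C4, which holds H4 and is bonded to C3, and C3 is bonded to Pd2. The step is the loss of a beta hydrogen from a cationic palladium alkyl to the metal. P1 and P6 sit on adjacent ring carbons and complete a chelate ring at Pd2. The ligands on Pd2 at the start include bis(dimethylphosphino)benzene. At the start H4 and C4 are held by Pd2 in an agostic contact that is not drawn. Both energies and geometries were computed with OrbMol v2 (a neural network potential). By the drawing, Pd2-H4 forms, and C4-H4 breaks; C4 joins Pd2 as part of the bound alkene. The whole holds one positive charge in all, and no counterion was included.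

The forecaster, given the structures, the kind of step and a remark on the starting form but no number, began from the held contact. It judged that C4-H4 already leaned into the vacant site on the cationic metal, that much of the motion towards the hydride had been paid for, and that only a short slide of H4 remained, which pointed to a small barrier. It took the chelating diphosphine as a strong, rigid donor that made the metal rich enough to push electrons into the antibonding orbital of the breaking bond. It then weighed a penalty: H4 was headed for the site opposite P6, where a pair of strong donors faced each other, and that was likely to leave the end slightly uphill of the start. The aryl group on C4 seemed to help through a weakened benzylic bond and an alkene in conjugation with the ring, while its ortho amino substituent hindered the alkene a little, and the remote heteroaryl chain looked mostly like a spectator. An uphill step led the forecaster to place the saddle point late, with Pd2-H4 almost formed and C4-H4 well stretched.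

The geometry comes first. C4-H4 moves from 1.18 Å at the start to 1.72 Å at the saddle point. The guess of 1.55 Å for C4-H4 at the transition state came out 0.17 Å too short. Pd2-H4 is 1.59 Å at the transition state and 1.57 Å at the end. For Pd2-H4 in the transition state the guess, 1.59 Å, equals what was computed. The carbon framework at the metal follows. Pd2-C4 passes from 2.35 Å at the start to 2.28 Å at the saddle point. Pd2-C3 moves from 2.03 Å through 2.14 Å in the transition state to 2.27 Å. C3-C4 comes to 1.41 Å at the saddle point, against 1.50 Å at the start and 1.37 Å at the end. The chelate completes the picture. At the start Pd2-P1 is 2.34 Å, at the transition state 2.28 Å, at the end 2.23 Å. Pd2-P6 stands at 2.31 Å at the transition state, against 2.23 Å at the start and 2.34 Å at the end. The angle C3-Pd2-P6 reads 96° in the transition state, against 97° at the start and 88° at the end.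

OrbMol v2 aims to copy ωB97M-V/def2-TZVPD; a small network taught at that level on like steps corrected the electronic energies. On Pd2, C3 lies opposite P1 at the start and the former H4 opposite P6 at the end; rearranged forms were not examined. Barriers count from the first minimum, as gas-phase electronic energy, unless noted. The computation finds a barrier of 5.4 kcal/mol in electronic energy. The path started from a single starting conformer. The guess of 5.0 kcal/mol for the barrier in electronic energy ended up 0.4 kcal/mol too low. The step ends 3.1 kcal/mol above its start in electronic energy. The guess for end minus start in electronic energy, 3.0 kcal/mol, was 0.1 kcal/mol too low. Thermal terms were taken from the uncorrected potential. The step also carries a free energy barrier of 4.7 kcal/mol at 298 K and one atmosphere (Grimme's treatment of low modes). The free energy of the step at 298 K comes to 2.9 kcal/mol. One barrier of the step, forward or back, is near the error of the method. Electronic energies include no zero-point energy, and a hydrogen moves in this step. The other steps of the cycle were left out.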